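The forecaster could see the drawn structures, the bonds that change, the level and the medium; it could see no number from the calculation. The reaction as drawn is `O=[c:2]1[o:3][n:8][c:6](-[c:5]2ccc(C3CC3)nc2)[o:4]1>>O=[C:2]=[O:3].c1c[c:5]([N:8]=[C:6]=[O:4])cnc1C1CC1`.

As drawn, from left to right, this step is a loss of carbon dioxide from a dioxazolone to an isocyanate (the Lossen type).

What do the structures offer? The reactant `O=[c:2]1[o:3][n:8][c:6](-[c:5]2ccc(C3CC3)nc2)[o:4]1` holds a five-membered ring of C2, O3, N8, C6 and O4. C2 also carries a carbonyl oxygen outside the ring, and C6 carries the pyridine ring through C5. A cyclopropyl group stands on that pyridine ring. The products are `O=C=O` and `O=C=Nc1ccc(C2CC2)nc1`.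

Which bonds change? Comparing the two sides, C5-N8 forms, while C5-C6, N8-O3 and C2-O4 break. C6-O4 rises to a double bond in the isocyanate group. O3-C2 rises to a double bond in carbon dioxide.

How high should the barrier be? The forecaster pictured one event in which the aryl group moves to nitrogen as the nitrogen-oxygen bond breaks. It reasoned that the weak nitrogen-oxygen bond and the release of a very stable triatomic molecule would supply a large driving force. It also expected a cost, since the ring would have to twist for the aryl carbon to reach the nitrogen from the side. The forecaster judged the pyridine ring electron poor and expected it to slow the migration slightly.

What should the transition state look like? The forecaster expected the aryl shift to trail the ring opening. The new bond C5-N8 should therefore still be long at that point. C2-O4 should be stretched appreciably but remain unbroken. The forecaster judged that the bonding would lie roughly midway between reactant and products, so that the transition state would be central.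

How do the energies come out? Barriers are counted from the minimum at the reactant end of the path; unless something else is named they are given in free energy (low modes after Grimme, 1 M), in the gas phase, at ωB97M-V/def2-TZVP//B3LYP-D3(BJ)/def2-SVP. Across the whole step the calculation gives a reaction energy of -44.9 kcal/mol in free energy (low modes after Grimme, 1 M) between the minima at the two ends of the path at ωB97M-V/def2-TZVP//B3LYP-D3(BJ)/def2-SVP in the gas phase. The climb to the saddle point comes out as a barrier of 40.4 kcal/mol in free energy (low modes after Grimme, 1 M) above the minimum at the reactant end of the path at ωB97M-V/def2-TZVP//B3LYP-D3(BJ)/def2-SVP in the gas phase. The blind forecast of 31.0 kcal/mol for the barrier in free energy (low modes after Grimme, 1 M) above the minimum at the reactant end of the path at ωB97M-V/def2-TZVP//B3LYP-D3(BJ)/def2-SVP in the gas phase lies 9.4 kcal/mol under the calculated value.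

Where does the new bond stand at the saddle point? The optimised structure has a C5-N8 distance of 2.14 Å at the transition state, set against a C5-N8 distance of 1.39 Å at the product end of the path. The blind forecast of 2.10 Å for C5-N8 at the transition state is 0.04 Å shorter than the calculated value and counts as a hit.

And the bond to the carbonyl carbon? In the computed path, C2-O4 goes from a C2-O4 distance of 1.38 Å at the reactant end of the path to a C2-O4 distance of 2.09 Å at the transition state. The forecast of 1.85 Å for C2-O4 is 0.24 Å shorter than the calculated value.

What of N8-O3 and C5-C6? The nitrogen-oxygen bond has an N8-O3 distance of 1.41 Å at the reactant end of the path and an N8-O3 distance of 1.94 Å at the transition state. The bond from the pyridine ring to the ring carbon has a C5-C6 distance of 1.45 Å at the reactant end of the path and a C5-C6 distance of 1.52 Å at the transition state.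

Which motions make up the crossing? The saddle point has a single imaginary frequency of 427i cm-1. Of the stretching of the four forming and breaking bonds in the imaginary mode, N8-O3 makes up 43%, and of the stretching of the four forming and breaking bonds in the imaginary mode, C2-O4 makes up 37%. The remaining shares are these: of the stretching of the four forming and breaking bonds in the imaginary mode, C5-N8 makes up 20%, and of the stretching of the four forming and breaking bonds in the imaginary mode, C5-C6 makes up 1%.

How does the bonding look at the same point? The charges are IAO charges and the bond orders are of Wiberg's kind, in the IAO basis, at B3LYP-D3(BJ)/def2-SVP. The calculation has a C5-N8 bond order of 0.18 at the transition state, a C5-C6 bond order of 0.86 and an N8-O3 bond order of 0.35. Beside these stands a C2-O4 bond order of 0.22. The two bonds on their way to double bonds show a C6-O4 bond order of 1.49 and an O3-C2 bond order of 1.66.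

Where does the charge go? One ring oxygen shows -0.30 e on O4 at the reactant end of the path and -0.46 e on O4 at the transition state. The other shows -0.21 e on O3 at the reactant end of the path and -0.31 e on O3 at the transition state.

How far has each bond come? C5-N8 stands at 16% of its change in bond order, and C5-C6 stands at 20% of its change in bond order. For the two bonds to oxygen, N8-O3 stands at 65% of its change in bond order, and C2-O4 stands at 78% of its change in bond order. On average the four forming and breaking bonds stand at 45% of their change in bond order, and the structure has a synchronicity of 0.60 at the transition state. The blind forecast that the transition state would be central holds: this is a central transition state.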